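Which bonds change between the labelled atoms in `C[SiH:6](C)[CH2:5][C:3](c1ccncc1)=[O:1]>>C[SiH:6](C)[O:1][C:3](c1ccncc1)=[CH2:5]`, and what does each reacting atom bear on the two sides of the arrow?

In the reactant, `C[SiH:6](C)[CH2:5][C:3](=[O:1])c1ccncc1`, C5 is a methylene carbon with two heavy neighbours: Si6 on one side and the carbonyl carbon C3 on the other. Si6 carries two methyl groups and one hydrogen besides C5, which makes it a dimethylsilyl group. C3 is doubly bonded to O1 and bears a pyridine ring as its third substituent, and the molecule is a ketone. That ring has six ring atoms, one of them a nitrogen, and it is joined to the carbonyl carbon through the ring carbon opposite that nitrogen.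

The step drawn here, read from left to right, is a 1,3-shift of a silyl group from carbon to oxygen.

Silicon stands on C5 in the reactant and on O1 in the product, and C5 and O1 are both bonded to C3, the one atom between them. Four bonds change, all among the four atoms Si6, C5, C3 and O1. Si6-O1 forms and Si6-C5 breaks, so Si6 exchanges a carbon partner for an oxygen partner. C5-C3 rises to a double bond and C3-O1 drops to a single bond. Si6 keeps its two methyl groups and its hydrogen, and the pyridine ring stays on C3. Both sides are neutral, with no formal charge on any atom.

The product, `[CH2:5]=[C:3]([O:1][SiH:6](C)C)c1ccncc1`, has a new silicon-oxygen single bond and a new terminal carbon-carbon double bond: C5 now bears two hydrogens and C3 alone, O1 bears C3 and Si6, and C3 bears O1, C5 and the pyridine ring.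

B3LYP-D3(BJ)/def2-SVP, gas phase, for energies, geometries and harmonic frequencies alike; in this class one molecule passes through the saddle point, and both barriers count from the reactant at its lowest located minimum. Added here is the change in zero-point energy, the energy that a molecule's vibrations keep even at absolute zero. A correction of -0.9 kcal/mol leads from 33.8 kcal/mol in electronic energy to 32.9 kcal/mol with zero-point energy. Four in five of 135 counted reactions of the class show a correction from -1.2 kcal/mol to -0.8 kcal/mol, median -1.0 kcal/mol. What to try on a further reaction of the class: take off 1.0 kcal/mol, allow a margin of 0.2 kcal/mol; at least four cases in five stayed inside that. For this reaction the median correction gives 32.8 kcal/mol, the computed barrier 32.9 kcal/mol: a gap of 0.1 kcal/mol, inside the margin.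

How often such an estimate holds was counted on some computed cases of the class; for further cases it may hold less often.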